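At the reactant end of the path there are two separate molecules, and the drawing is all anyone needs to start. Here is the step as drawn: `O=C1CC[N+:8](=[CH2:5])[N-:7]1.CCOC(=O)[C:2]#[CH:9]>>CCOC(=O)[C:2]1=[CH:9][CH2:5][N:8]2CCC(=O)[N:7]21`. The step drawn here, read from left to right, is a 1,3-dipolar cycloaddition of an azomethine imine to an alkyne.

One molecule is a five-membered ring with two nitrogens bonded to each other. N8 carries the positive charge and a double bond to the methylene carbon C5, which stands outside the ring. N7 carries the negative charge and is bonded to the ring carbonyl carbon. Two methylene groups link N8 to that carbonyl carbon. The other molecule is a terminal alkyne. C2 carries the ethyl ester group, C9 carries the hydrogen, and a triple bond joins the two.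

The product has two five-membered rings that share both nitrogens. To get there, C5-C9 forms and N7-C2 forms. C5-N8 drops to a single bond. C9-C2 is drawn as a double bond in the product, with the ester group still on C2 and the hydrogen still on C9. C5 has become a ring methylene group bonded to N8 and C9. N7 is now bonded to N8, C2 and the carbonyl carbon, and both formal charges are gone.

Here the level is B3LYP-D3(BJ)/def2-SVP in the gas phase, energies are told in electronic energy and a barrier is measured from the complex of the two partners, save where something else is named. By bond order is meant the Wiberg bond order in the IAO basis.

The atoms to look at are C5 and C9 in one pair, N7 and C2 in the other. 3% of the way along the stretch of the path in which the bonds change, the electronic energy at B3LYP-D3(BJ)/def2-SVP in the gas phase lies 6.2 kcal/mol above the complex of the two partners; C5-C9 measures 2.57 Å (bond order 0.08), N7-C2 measures 2.71 Å (0.05).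

Where along that stretch does the transition state lie? The transition state is reached at 30% of the stretch of the path in which the bonds change. And how high is it? The climb comes out as a 12.0 kcal/mol barrier in electronic energy above the complex of the two partners at B3LYP-D3(BJ)/def2-SVP in the gas phase. Beside it stands a 16.2 kcal/mol barrier in electronic energy above the complex of the two partners at ωB97M-V/def2-TZVP//B3LYP-D3(BJ)/def2-SVP in the gas phase. The path has a single stage.

Judged by the two new bonds, is that transition state early or late? Early or late is judged here by the bond orders: on average the two forming bonds have come 28% of their way at the transition state (early under 40%, late over 60%), which makes it early; the place on the way, in per cent of the stretch, is a second measure. Which of C5-C9 and N7-C2 has come further at that point? At the transition state, N7-C2 is less advanced than C5-C9.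

Do C5-C9 and N7-C2 change together, or one after the other? Along the path N7-C2 lags behind C5-C9. Bond by bond, C5-C9 reaches half of its change at 36% of the stretch of the path in which the bonds change, and N7-C2 reaches half of its change at 68% of that stretch.

Now look again at C5 and C9, then at N7 and C2. 74% of the way along the stretch of the path in which the bonds change, the electronic energy at B3LYP-D3(BJ)/def2-SVP in the gas phase lies 8.9 kcal/mol below the complex of the two partners; C5-C9 measures 1.56 Å (bond order 0.93), N7-C2 measures 1.94 Å (0.63). At 74% of that stretch the path is not yet at its end: the energy there lies 41.2 kcal/mol above the minimum at the product end of the path. The calculation gives a reaction energy of -50.1 kcal/mol in electronic energy between the minima at the two ends of the path at B3LYP-D3(BJ)/def2-SVP in the gas phase.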